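Start at the reactant end of the path, before any bond has started to change. The step as drawn is `C[C@H]1[C@H](C(=O)N(C)C)[C@@H:8]2[CH:1]=[CH:7][C@H:9]1[C:2](=O)[O:5]2>>O=[C:2]=[O:5].C[C@H]1[C@H](C(=O)N(C)C)[CH:8]=[CH:1][CH:7]=[CH:9]1`. As drawn, from left to right, this step is a retro-Diels-Alder loss of carbon dioxide from the bicyclic adduct of a 2-pyrone and an alkene.

Note to self: read the labels slowly. The reactant alone is `C[C@H]1[C@H](C(=O)N(C)C)[C@@H:8]2[CH:1]=[CH:7][C@H:9]1[C:2](=O)[O:5]2`. C8 and C9 are the two bridgeheads of the bicycle, and three bridges of two atoms each run between them. The first bridge is C1 and C7, joined by the C7-C1 bond, which is drawn double here. C1 is bonded to C8 and C7 to C9. The second bridge is the lactone: C2 is the carbonyl carbon, bonded to C9, and O5 is the ring oxygen, bonded to C8. The third bridge is two saturated carbons that carry no labels. The one bonded to C9 bears the methyl group, and the one bonded to C8 bears the dimethylamide group.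

So what sits on the reacting atoms? C8, C9, C1 and C7 each carry one hydrogen, and C2 carries its carbonyl oxygen. Both substituents stand one atom away from the bridgeheads: the methyl group on the carbon next to C9, the dimethylamide group on the carbon next to C8. The two bonds that break are also of different kinds. C9-C2 is a carbon-carbon bond, and C8-O5 is a carbon-oxygen bond.

Now the drawn change. C9-C2 breaks and C8-O5 breaks, and the whole lactone bridge leaves as `O=[C:2]=[O:5]`. No new bond appears between atoms that were unconnected in the reactant. O5-C2 rises to a double bond, which gives the small molecule its two carbon-oxygen double bonds. In the ring left behind, C1-C8 rises to a double bond, C9-C7 rises to a double bond, and C7-C1 drops to a single bond. That remaining piece is `C[C@@H]1[CH:9]=[CH:7][CH:1]=[CH:8][C@H]1C(=O)N(C)C`, a six-membered carbocycle with a conjugated diene running from C8 through C1 and C7 to C9. The two saturated carbons stay bonded to each other and keep their groups, so in the product the dimethylamide group stands on the carbon next to C8 and the methyl group on the carbon next to C9.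

How far a bond has come means the share that it has made of its change in Wiberg bond order between the path's two ends; energies are electronic, at B3LYP-D3(BJ)/def2-SVP, in the gas phase, counted from the minimum at the reactant end of the path. 31.2 kcal/mol up to the saddle point, -8.4 kcal/mol from end to end of the path. The saddle point has C9-C2 at 1.76 Å (bond order 0.61) and C8-O5 at 2.20 Å (bond order 0.26). There the two breaking bonds have come 53% of their way on the mean; in its class, 246 steps computed alike, the median is 54% and eight of ten lie between 53% and 55%: this step lies at the lower edge of that span, within a point of its end. Of these steps the half with a reaction energy of -9.5 kcal/mol or under has its saddle points at a median of 54%, the other half at 54%: within a point of each other: in this class the two halves do not part; this step is of the less downhill half. Its class beside two others computed alike, in the order of their median reaction energies; each gives that median and the median of how far the bonds have come at the saddle points: a 1,3-dipolar cycloaddition of an azomethine imine to an alkyne, 58 steps: -58.4 kcal/mol, 24%; this step's class, 246 steps: -9.5 kcal/mol, 54%; a loss of carbon monoxide from a pyrrole-2,3-dione to an imidoylketene, 227 steps: +38.0 kcal/mol, 74%. Over the steps of this step's class the bond in C9-C2's place is the further along at the saddle point in 0 of every 100, the one in C8-O5's place in 100; in 0 the two are level or no call can be made; in this step C8-O5 is the further along. In this step's class the bonds have come within one point of the class's median in eight of ten or more of the steps: so much to allow for on a next step of the class. With the geometries unchanged, a better level, ωB97M-V/def2-TZVP, gives this step a barrier of 38.3 kcal/mol. At ωB97M-V/def2-TZVP the median reaction energy for the loss of carbon monoxide from a pyrrole-2,3-dione to an imidoylketene would be about +29 kcal/mol in place of +38.0 kcal/mol.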